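Start from the drawing: `COC(=O)O[C:1]1=[CH:5][CH2:6]N(C)[CH2:4]1>>COC(=O)O[c:1]1[cH:5][cH:6]n(C)[cH:4]1.[H][H]`. The ring has five members: C1, C5, C6, the nitrogen and C4. The nitrogen carries a methyl group and stands between C4 and C6. H4 sits on C4 and H6 sits on C6. C1 carries the carbonate group through an oxygen and is double-bonded to C5 as drawn. C4 is bonded to C1, and C6 is bonded to C5. One bond forms, H6-H4, and two break, H6-C6 and C4-H4.

The step drawn here, read from left to right, is a loss of dihydrogen from a five-membered ring (a 1,4-elimination across the ring).

From these structures one would expect a hard step. The forecaster pictured both hydrogens leaving in one event through a cyclic six-electron arrangement. The forecaster argued that two strong carbon-hydrogen bonds would have to be largely broken before the new hydrogen-hydrogen bond paid anything back. The nitrogen lone pair should help somewhat, since carbon-hydrogen bonds next to an amine nitrogen would be weakened by its donation. The carbonate group was thought to sit away from the breaking bonds and to shift the barrier little. For the overall energy, the forecaster reasoned that the gain from the pyrrole ring would be largely offset by trading two carbon-hydrogen bonds for one hydrogen-hydrogen bond. The forecaster concluded that the products would lie above the reactant in electronic energy.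

Now the climb itself, with one convention fixed: unless something else is named, an energy here is an electronic energy at ωB97M-V/def2-TZVP on geometries from B3LYP-D3(BJ)/def2-SVP in the gas phase, and a barrier is counted from the reactant at its lowest located minimum. The calculation arrives at a barrier of 50.1 kcal/mol in electronic energy above the reactant at its lowest located minimum at ωB97M-V/def2-TZVP//B3LYP-D3(BJ)/def2-SVP in the gas phase. The blind forecast of 41.0 kcal/mol for the barrier in electronic energy above the reactant at its lowest located minimum at ωB97M-V/def2-TZVP//B3LYP-D3(BJ)/def2-SVP in the gas phase was 9.1 kcal/mol too low.

For the energy of the whole step, the computed result is a reaction energy in electronic energy between the separate, relaxed molecules of the two sides at ωB97M-V/def2-TZVP//B3LYP-D3(BJ)/def2-SVP in the gas phase that comes to 8.3 kcal/mol. The blind forecast of 5.0 kcal/mol for the reaction energy in electronic energy between the separate, relaxed molecules of the two sides at ωB97M-V/def2-TZVP//B3LYP-D3(BJ)/def2-SVP in the gas phase was 3.3 kcal/mol too low.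

Back to the saddle point, because the count can start elsewhere. With the other starting point, the same saddle point stands at a barrier of 49.3 kcal/mol in electronic energy above the minimum at the reactant end of the path at ωB97M-V/def2-TZVP//B3LYP-D3(BJ)/def2-SVP in the gas phase.

The method is the last thing to vary: on the geometries optimised at B3LYP-D3(BJ)/def2-SVP, the saddle point's and those of the minima on both sides, the barrier in electronic energy above the reactant at its lowest located minimum in the gas phase comes to 47.5 kcal/mol at B3LYP-D3(BJ)/def2-SVP, 50.3 kcal/mol at B3LYP-D3(BJ)/6-31G(d), 46.9 kcal/mol at PBE0-D3(BJ)/def2-TZVP and 50.1 kcal/mol at ωB97M-V/def2-TZVP. Two shifts are worth keeping in these notes. In electronic energy in the gas phase, the change from B3LYP-D3(BJ)/def2-SVP to B3LYP-D3(BJ)/6-31G(d)//B3LYP-D3(BJ)/def2-SVP raises the barrier, counted from the reactant at its lowest located minimum, by 2.8 kcal/mol. In electronic energy in the gas phase, the change from B3LYP-D3(BJ)/def2-SVP to PBE0-D3(BJ)/def2-TZVP//B3LYP-D3(BJ)/def2-SVP moves the barrier, counted from the reactant at its lowest located minimum, by 0.6 kcal/mol, which counts as about the same.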